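The question: for the step `CC[N+:9](=[CH2:3])[O-:1].CC(C)C[C:2]#[CH:6]>>CC[N:9]1[CH2:3][CH:6]=[C:2](CC(C)C)[O:1]1`, how high is the barrier, and what does the transition state look like?

The forecaster reasoned from the structures alone that this pair would have no strong electronic push from either side. As drawn, from left to right, this step is a 1,3-dipolar cycloaddition of a nitrone to an alkyne. Partner A is `[CH2:3]=[N+:9]([O-:1])CC`, which bears O1, C3 and N9, and partner B is `[CH:6]#[C:2]CC(C)C`, which bears C2 and C6.

In the nitrone, N9 carries the ethyl group and is bonded to O1 and to the methylene carbon C3, with a formal positive charge on N9 and a formal negative charge on O1. In the alkyne, C6 is the terminal carbon of the triple bond and C2 is the internal one, which bears the isobutyl group. Two bonds form, C3-C6 and O1-C2, and the product is a five-membered ring of N9, C3, C6, C2 and O1. In that ring C3-N9 drops to a single bond and C6-C2 drops to a double bond. The ethyl group stays on N9, the isobutyl group stays on C2, and the hydrogen of the alkyne stays on C6.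

The forecaster argued that the alkyl group on the alkyne would be only mildly donating. It reasoned that the nitrone would bring no activating substituent. The forecaster judged that the barrier should therefore get no strong electronic help, and it guessed a figure on that ground. The forecaster reasoned that the step should release a great deal of energy because two pi bonds would be traded for two sigma bonds and a ring. It concluded that the transition state should be early, with both forming bonds still long. The forecaster thought that the carbon-carbon bond should be the more advanced of the two, because the main interaction between nucleophile and electrophile should lie there and the terminal carbon should be open to attack. It expected the carbon-oxygen bond to form at a longer distance, because the oxygen should be the more electronegative and less polarizable end.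

Now the calculation, beginning with the geometry. Start with the bond that joins the methylene end C3 to the terminal carbon C6. The optimised transition state has a C3-C6 distance of 2.14 Å at the transition state. The forecast of 2.15 Å for C3-C6 turned out 0.01 Å too long, which counts as a hit. The other forming bond joins the oxygen O1 to the internal carbon C2. At this saddle point the structure shows an O1-C2 distance of 2.18 Å. The forecast of 2.35 Å for O1-C2 turned out 0.17 Å too long. For scale, the finished ring has a C3-C6 distance of 1.51 Å at the product end of the path and an O1-C2 distance of 1.37 Å.

How far have the bonds come at the saddle point? By bond order is meant the Wiberg bond order in the IAO basis, by charge the IAO charge, at B3LYP-D3(BJ)/def2-SVP. In the forming bonds the transition state carries a C3-C6 bond order of 0.37 at the transition state and an O1-C2 bond order of 0.28. The three bonds already present in the reactants carry a C3-N9 bond order of 1.39, a C6-C2 bond order of 2.48 and an N9-O1 bond order of 1.23. On the scale of the whole path, C3-C6 stands at 36% of its change in bond order, and O1-C2 stands at 27% of its change in bond order. On average the two forming bonds stand at 32% of their change in bond order. The blind forecast that the transition state would be early holds: this is an early transition state. Along the path the bonds change in one stage.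

Between the two molecules, the transition state holds a net charge of 0.02 e on partner A at the transition state and a net charge of -0.02 e on partner B at the transition state. The frontier orbitals of the separate molecules offer two pairings to set side by side. The gap from the HOMO of partner A to the LUMO of partner B at B3LYP-D3(BJ)/def2-SVP, 7.2 eV, is larger than the gap from the HOMO of partner B to the LUMO of partner A at B3LYP-D3(BJ)/def2-SVP, 6.6 eV.

The remaining question is the energy. Unless something else is named, barriers are counted from the separated molecules and given in electronic energy, in the gas phase, at ωB97M-V/def2-TZVP//B3LYP-D3(BJ)/def2-SVP. Over the whole step the calculation gives a reaction energy of -50.9 kcal/mol in electronic energy between the separate, relaxed molecules of the two sides at ωB97M-V/def2-TZVP//B3LYP-D3(BJ)/def2-SVP in the gas phase. The climb to the saddle point can be split into the distortion of each molecule and the interaction between them. The 11.7 kcal/mol of electronic energy to distort partner A, the 9.8 kcal/mol of electronic energy to distort partner B and the electronic interaction energy of -13.4 kcal/mol between them add up to the barrier of 8.1 kcal/mol in electronic energy above the separated molecules at B3LYP-D3(BJ)/def2-SVP in the gas phase. The barrier that answers the question is a barrier of 13.1 kcal/mol in electronic energy above the separated molecules at ωB97M-V/def2-TZVP//B3LYP-D3(BJ)/def2-SVP in the gas phase. The blind forecast of 15.0 kcal/mol for the barrier in electronic energy above the separated molecules at ωB97M-V/def2-TZVP//B3LYP-D3(BJ)/def2-SVP in the gas phase turned out 1.9 kcal/mol too high, which counts as a hit.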